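`CCC/[C:2]([CH:9]=[C:5](C)[CH3:4])=[N:8]\C>>CCC/[C:2](=[CH:9]/[C:5](C)=[CH2:4])[NH:8]C`

`C/[N:8]=[C:2](\C#N)[CH:9]=[C:5](C)[CH3:4]>>C[NH:8]/[C:2](C#N)=[CH:9]\[C:5](C)=[CH2:4]`

The two reactions drawn here belong to one class: read from left to right, each is a [1,5] sigmatropic shift of hydrogen from a methyl group, cis to the imine carbon and facing the lone pair of nitrogen, to the nitrogen of a 1-azadiene, giving a dienamine.

The two structures differ at one position: C2 carries a propyl group in the propyl member and a cyano group in the cyano member. Every other atom of the two drawings is shared. Each reactant is an imine, with C2 as the imine carbon and N8 as its nitrogen, which bears a methyl group. C9 joins C2 to C5, and C5 bears two methyl groups, one of which, C4, carries H4. In both members H4-N8 forms and H4-C4 breaks, and H4 ends on nitrogen at the far end of the chain C4, C5, C9, C2, N8. The drawn bonds of that chain are rewritten in the same step: C2-N8 drops to a single bond, C9-C2 rises to a double bond, C5-C9 drops to a single bond and C4-C5 rises to a double bond. The varied group stands on C2, which is the direct neighbour of N8, the atom receiving the hydrogen. Each product is a dienamine, with N8 holding the former H4 and its methyl group, double bonds at C9-C2 and C4-C5, and the propyl or cyano group still on C2.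

Which barrier is the lower is said only for gaps over 1.0 kcal/mol; a barrier means, for both members, the height above the reactant at its lowest located minimum; the energies in both media rest on the geometries optimised in the gas phase; electronic energy and the level B3LYP-D3(BJ)/def2-SVP apply to every barrier here. In the gas phase one finds a barrier of 23.1 kcal/mol for the propyl member and of 25.0 kcal/mol for the cyano member; the gap is 1.9 kcal/mol, and the lower barrier is the propyl member's. The propyl member's barrier stands at 23.2 kcal/mol and the cyano member's at 25.1 kcal/mol in a conductor-like polarizable continuum model of toluene; the gap is 1.9 kcal/mol, and the lower barrier is the propyl member's. Set against the gas phase, the conductor-like model of toluene moves the propyl member's barrier by +0.1 kcal/mol and the cyano member's by +0.1 kcal/mol: taken as the cyano member's barrier less the propyl member's, the gap is +1.9 kcal/mol before the change and after, the same to the tenth. With 163 pairs of 135 reactions of this class counted, the same change of medium moves a barrier by 0.2 kcal/mol in the median and a pair's gap by 0.2 kcal/mol, sizes without sign; eight of ten gaps move by 0.6 kcal/mol or less; 91 of the pairs have a gap that is called in the gas phase: in the conductor-like model of toluene the order is kept in 86 of these, turned round in none and too close to call in 5; the class's count takes in this pair too. Turning to a further pair of the class, the estimate of the gap in the conductor-like model of toluene is the gap in the gas phase, to within 0.6 kcal/mol in eight cases of ten; a barrier's own median move, 0.2 kcal/mol, does not exceed a gap's 0.2 kcal/mol; none of these numbers says how accurate the continuum model is. Here the gap moves by 0.0 kcal/mol, which is within the allowance of 0.6 kcal/mol; the order of the two holds, with the propyl member the lower in the gas phase as in the conductor-like model of toluene.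

How often such an estimate holds was counted on some computed cases of the class; for further cases it may hold less often.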